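How high is the barrier when a cobalt hydride passes its hydrogen to an alkene held on the same metal? Turn to the drawing, and take your time over what sits on the cobalt.

`[CoH:1]<-1(<-[P:2](c2ccccc2)(C)C)(<-[CH2:3]=[CH:4]1COC(c1c(N)c2cnn(CC=C(C)C)c2nc1C)=O)(<-[C-]#[O+])<-[C-:6]#[O+]>>[Co:1](<-[P:2](c1ccccc1)(C)C)(<-[C-]#[O+])(<-[C-:6]#[O+])[CH2:3][CH2:4]COC(=O)c1c(c2cnn(c2nc1C)CC=C(C)C)N`

Arrows in the drawing mark ligand atoms that lend electrons to the metal, and arrows from neighbouring carbons stand together for one side-on hold. In the starting complex Co1 holds dimethylphenylphosphine and two carbon monoxide ligands. What else does the metal hold? It holds the hydride H1 and the alkene carbons C3 and C4, and C4 carries a methylene that leads through an ester to a pyrazolopyridine bearing an amino group, a methyl group and a prenyl group. The step is an insertion of an alkene into a cobalt-hydrogen bond that gives the linear alkyl. C4-H1 forms, and Co1-H1 and Co1-C4 pass into an agostic contact. Coordinates and energies were taken from OrbMol v2 (a neural network potential); OrbMol v2 aims to copy ωB97M-V/def2-TZVPD, and a small network trained at that level on like steps corrected geometries and energies alike. The complex was treated as a singlet at all three points.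

The forecaster saw the drawing, the kind of step, the method and a note on the starting form, and no number. The forecaster pictured a crowded, electron-rich metal with the alkene sitting out of line with the Co1-H1 bond, and it reasoned that most of the climb lay in turning C3 and C4 into the plane of the hydride, at some cost in back-donation from the metal. It expected the hydrogen to pass easily to C4 once the alkene was aligned, as cobalt hydrides transfer hydrogen readily. It judged that the two carbonyls kept the hydride only moderately hydridic, while the phosphine added electron density and held the alkene slightly more firmly. It also reasoned that the ester-bearing methylene on C4 brought some bulk and a mild electron pull, and that it had to swing past the methyl and phenyl groups of the phosphine. For the product it expected an alkyl with an open site, with the new C4-H1 bond leaning back towards cobalt or the ester offering weak help, and it judged the exchange of bonds modestly downhill. It placed the saddle point fairly early to middling, with H1 still bonded to the metal, the Co1-H1 bond only slightly stretched and the C4-H1 distance still long.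

Now set that reading beside the calculation. At the start P2 stands beside H1 on Co1, and at the end it still stands beside H1. At the start the alkene lies across the line from Co1 to H1, and at the transition state it is still partly turned. How far has the hydrogen gone? At the saddle point C4-H1 is 1.67 Å, after the step 1.16 Å, and the forecast of 1.62 Å for C4-H1 at the saddle was 0.05 Å too short. And the hold of the metal on that hydrogen? Co1-H1 moves from 1.47 Å through 1.49 Å in the transition structure to 1.76 Å, and for Co1-H1 in the transition state the forecast was 1.53 Å, 0.04 Å too long. What of the alkene carbons? Co1-C4 runs from 2.06 Å before the step to 2.10 Å at the transition state and to 2.22 Å after the step, and C4-C3 measures 1.41 Å in the transition structure, against 1.39 Å before the step and 1.50 Å after the step. And the other end of the alkene? At the transition state Co1-C3 is 2.04 Å, after the step 1.95 Å. What shape does the core take? The angle Co1-H1-C4 is 83° in the transition state, and the angle C3-Co1-H1 measures 87° at the saddle point. Does the carbonyl on C6 take part? Co1-C6 passes from 1.80 Å before the step to 1.77 Å at the saddle and to 1.75 Å after the step. At the end H1 and C4 are held by Co1 in an agostic contact that is not drawn.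

What of the energy? The measure is gas-phase electronic energy, from the first minimum. The step demands a climb of 8.4 kcal/mol to the saddle point. A single starting conformer lies behind the barrier. The forecast of 11.0 kcal/mol for the barrier proved 2.6 kcal/mol too high. And the far side of the step? Counted from the start, the final form is 2.4 kcal/mol lower, and for the end minus the start the guess was -5.0 kcal/mol, 2.6 kcal/mol too low.

What lies outside this picture? One arrangement of the ligands was computed, and no other reactive group of the molecule was tried. Zero-point energy is missing from the electronic energies, and a hydrogen moves in this step. Only this one step of the cycle was computed. The drawing fixed which carbon ends on cobalt, and the calculation did not choose it.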